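`CNC(=O)[CH:4]=[CH2:6].FC(F)(F)[C:9](=[O:5])[O:7][OH:2]`

On the alkene side of the reaction, C4 carries the carbonyl carbon of a methylamide group and one hydrogen, and C6 is a methylene end; on the peracid side, C9 carries a trifluoromethyl group, the carbonyl oxygen O5 and the oxygen O7, which is joined to O2, and O2 carries H2: `CNC(=O)[CH:4]=[CH2:6].FC(F)(F)[C:9](=[O:5])[O:7][OH:2]>>CNC(=O)[C@@H:4]1[CH2:6][O:2]1.FC(F)(F)[C:9]([OH:5])=[O:7]`. As drawn, from left to right, this step is an epoxidation of an alkene by a peracid (the Prilezhaev reaction). The left side holds two molecules: the methylamide of acrylic acid, `[CH2:6]=[CH:4]C(=O)NC`, and trifluoroperacetic acid, `[O:5]=[C:9]([O:7][OH:2])C(F)(F)F`. The right side holds the epoxide `CNC(=O)[C@@H:4]1[CH2:6][O:2]1`, an oxirane with the methylamide group on C4, and trifluoroacetic acid, `[O:7]=[C:9]([OH:5])C(F)(F)F`. O2 passes from O7 to the alkene carbons: C6-O2 and C4-O2 are new bonds, O2-O7 breaks, and the three-membered ring of C4, C6 and O2 closes. C6-C4 drops to a single bond. H2 passes from O2 to O5: O2-H2 breaks and H2-O5 forms. In the acid, C9-O5 drops to a single bond and O7-C9 rises to a double bond, with O5 now the hydroxyl oxygen and O7 the carbonyl oxygen. C4 is a stereocentre in the epoxide, drawn as a single configuration. Reaction energies are differences between the separate, relaxed molecules of the two sides; all energies are electronic energies in the gas phase; the geometries come from B3LYP-D3(BJ)/def2-SVP and stay the same at both levels. This step's reaction energy reads -57.3 kcal/mol at M06-2X/def2-TZVP and -53.5 kcal/mol at ωB97M-V/def2-TZVP: the reaction energy shifts by +3.8 kcal/mol. Among the 503 steps counted for this class, the shift has a median of +3.1 kcal/mol, eight of ten from +2.5 kcal/mol to +3.8 kcal/mol; this step, one of those counted, lies at the upper end of that span. On a further step of the class, add 3.1 kcal/mol to the value at M06-2X/def2-TZVP, and the result estimates that step's reaction energy at ωB97M-V/def2-TZVP, give or take 0.7 kcal/mol, that span's farthest reach from its median; it is the shift's spread that the margin measures: how near either level comes to the true value is another matter. Applied to this step, the rule turns -57.3 kcal/mol into -54.2 kcal/mol (plus 3.1 kcal/mol); at ωB97M-V/def2-TZVP the calculation gives -53.5 kcal/mol, 0.7 kcal/mol away, inside the margin.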